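The ring of atoms in which the bonds change lies in this reaction: `O[C:1](CO[CH:2](O)[OH:8])=[O:3]>>O[CH:1](CO[C:2](O)=[O:8])[OH:3]`. The steps classed with this one are steps that start from one molecule, taken from two public data sets and computed anew; they share one pattern of bonds with it: a carbon-hydrogen bond forms, a hydrogen-oxygen bond forms, a carbon-hydrogen bond breaks, a hydrogen-oxygen bond breaks, a carbon-oxygen single bond becomes a double bond and a carbon-oxygen double bond becomes a single bond. Membership goes by the changing bonds and by which of them share an atom, not by what else the molecule bears; the largest member has 10 non-hydrogen atoms.

Which atoms make up that ring? At the saddle point the reacting atoms form a ring of six: C1, H2, C2, O8, H8 and O3.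

What do these atoms bear in the reactant? In `[O:3]=[C:1](O)CO[CH:2](O)[OH:8]`, C1 is the carbon of a carboxylic acid group: it carries a hydroxyl group, a double bond to O3 and a methylene group. The methylene carbon is bonded to an ether oxygen, and this oxygen links it to C2. Besides the ether oxygen, C2 bears H2, a hydroxyl group and O8, and O8 bears H8.

Which bonds change? C2-H2 breaks and C1-H2 forms. O8-H8 breaks and O3-H8 forms. C2-O8 rises to a double bond, and C1-O3 drops to a single bond.

What is new in the product? In `[O:8]=[C:2](O)OC[CH:1](O)[OH:3]`, C1 bears the former H2 and two hydroxyl groups, one of them the new O3-H8 group. C2 bears no hydrogen and is the carbonyl carbon of a carbonic acid monoester, with O8 as its carbonyl oxygen.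

In this class one molecule passes through the saddle point; level, geometries and harmonic frequencies: B3LYP-D3(BJ)/def2-SVP, gas phase; both barriers count from the minimum at the reactant end of the path. The energy that vibrations keep at absolute zero, the zero-point energy, differs between starting point and saddle point: that difference is added to the electronic barrier. This step has an electronic barrier of 41.5 kcal/mol; with zero-point energy it stands at 37.2 kcal/mol: a correction of -4.3 kcal/mol. In the 76 steps counted for this class the median correction is -4.2 kcal/mol, four in five from -5.1 kcal/mol to -3.3 kcal/mol; this step's correction lies inside that range. With only the electronic barrier of a further step in hand: take off 4.2 kcal/mol, keep 0.9 kcal/mol as margin; at least four of five counted steps lay inside. On this step the rule predicts 37.3 kcal/mol, the calculation finds 37.2 kcal/mol, 0.1 kcal/mol away, inside the margin.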